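`COC(OC)[C@H:2]([SiH3:8])[C:4](C)=[O:1]`

What happens to the silyl group on this ketone, and how high is the barrier?

Start with what the drawing shows. C2 carries the silyl group through Si8, one hydrogen and a carbon bearing two methoxy groups. Its other neighbour is C4, the carbonyl carbon, which holds a methyl group and the oxygen O1.

The step as drawn is `COC(OC)[C@H:2]([SiH3:8])[C:4](C)=[O:1]>>COC(OC)/[CH:2]=[C:4](\C)[O:1][SiH3:8]`. Compare the two sides. Si8-O1 forms and Si8-C2 breaks, while C2-C4 rises to a double bond and C4-O1 drops to a single bond. The step drawn here, read from left to right, is a 1,3-shift of a silyl group from carbon to oxygen.

Hold back the numbers for a moment and reason from the structures. The forecaster reasoned that silicon could expand its coordination. The forecaster argued that the oxygen lone pair would reach silicon while Si8-C2 was still largely intact. From the structures one would expect Si8-O1 to change earlier than Si8-C2. Both changes were expected to belong to one concerted event with one transition state and no intermediate. The forecaster reasoned that a strong silicon-oxygen bond would make the step downhill. That should pull the transition state toward the reactant side. The forecaster judged that an engaged oxygen and a partly stretched carbon bond would put the transition state in the central part of the path. The forecaster thought that stretching the carbon-silicon bond would cost energy, and that pentacoordinate silicon would keep the barrier within reach.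

Now to the calculation. Unless something else is named, barriers are counted from the minimum at the reactant end of the path and given in electronic energy, in the gas phase, at B3LYP-D3(BJ)/def2-SVP. The bond orders are of Wiberg's kind, in the IAO basis.

Where does the transition state lie? 55% of the stretch of the path in which the bonds change lies before the transition state. The atoms to watch there are Si8, O1 and C2. 55% of the way along the stretch of the path in which the bonds change, the electronic energy at B3LYP-D3(BJ)/def2-SVP in the gas phase lies 30.8 kcal/mol above the minimum at the reactant end of the path; Si8-O1 measures 1.93 Å (bond order 0.44), Si8-C2 measures 2.24 Å (0.41). The blind forecast that the transition state would be central holds: the two forming and breaking bonds have made 54% of their change in bond order at the transition state, on average: by that measure (under 40% early, over 60% late) it is central; where it lies on the way, in per cent of the stretch, is another measure.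

And do Si8-O1 and Si8-C2 change together or one after the other? Si8-O1 has made half of its change by 52% of the stretch of the path in which the bonds change, and Si8-C2 has made half of its change by 53% of that stretch. On their sequence, the blind forecast that Si8-O1 would change before Si8-C2 along the path stays open: the calculation does not settle it. Concerning the profile as a whole, the forecast that the path would run in one stage holds: the path has a single stage.

Going on along the path, the bonds to watch remain Si8-O1 and Si8-C2. 99% of the way along the stretch of the path in which the bonds change, the electronic energy at B3LYP-D3(BJ)/def2-SVP in the gas phase lies 9.9 kcal/mol above the minimum at the reactant end of the path; Si8-O1 measures 1.73 Å (bond order 0.74), Si8-C2 measures 2.65 Å (0.05). The point at 99% of that stretch is not the path's end: its energy stands 15.1 kcal/mol above the minimum at the product end of the path. Overall, the step has a reaction energy of -5.2 kcal/mol between the minima at the two ends of the path, in electronic energy at B3LYP-D3(BJ)/def2-SVP in the gas phase.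

How high is the barrier itself? The calculation gives a 27.8 kcal/mol barrier above the minimum at the reactant end of the path, in electronic energy at ωB97M-V/def2-TZVP//B3LYP-D3(BJ)/def2-SVP in the gas phase. The path's own profile carries a 30.8 kcal/mol barrier above the minimum at the reactant end of the path, in electronic energy at B3LYP-D3(BJ)/def2-SVP in the gas phase. The blind forecast of 31.0 kcal/mol for the barrier in electronic energy above the minimum at the reactant end of the path at B3LYP-D3(BJ)/def2-SVP in the gas phase was 0.2 kcal/mol too high, which counts as a hit.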